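`CCC(=O)[N-:5][N+:2](C)=[CH2:9].c1cc([C:1]#[CH:4])co1>>CCC(=O)[N:5]1[N:2](C)[CH2:9][C:1](c2ccoc2)=[CH:4]1`

`CCC(=O)[N-:5][N+:2](C)=[CH2:9].FC(F)[C:1]#[CH:4]>>CCC(=O)[N:5]1[N:2](C)[CH2:9][C:1](C(F)F)=[CH:4]1`

Each of the two reactions drawn here, read from left to right, is a 1,3-dipolar cycloaddition of an azomethine imine to an alkyne.

The azomethine imine is the same molecule in both reactions. Its backbone is C9, N2 and N5 in a row: C9 is a methylene end, double-bonded to N2; N2 bears a methyl group and a formal plus charge; N5 bears a propanoyl group and a formal minus charge. Its partner is a terminal alkyne, with C1 and C4 joined by the triple bond and a hydrogen on C4.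

In the 3-furyl member and the difluoromethyl member alike, C9-C1 forms and N5-C4 forms. No bond breaks outright. C9-N2 drops to a single bond, and C1-C4, triple in the alkyne, is a double bond in the product. The two nitrogens stay bonded to each other.

The one thing changed is the group on C1, an atom that gains a bond. The 3-furyl member has a furan ring there, attached through a ring carbon that is not next to the ring oxygen. The difluoromethyl member has a single carbon bearing two fluorines and a hydrogen.

Each product is a neutral five-membered ring with two adjacent nitrogens and one carbon-carbon double bond. Its ring reads N5, N2, C9, C1, C4. The propanoyl group stays on N5, the methyl group on N2, and the changed group on C1.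

The zero of both barriers is the separated molecules; all barriers here are electronic energies in the gas phase; two barriers that lie 1.0 kcal/mol or less apart count as too close to call; each structure is the one optimised at B3LYP-D3(BJ)/def2-SVP, whatever the level of its energy.

The 3-furyl member comes to a barrier of 9.6 kcal/mol at B3LYP-D3(BJ)/def2-SVP, the difluoromethyl member to one of 4.2 kcal/mol: the two lie 5.4 kcal/mol apart, and the difluoromethyl member has the lower barrier.

At ωB97M-V/def2-TZVP one finds a barrier of 14.3 kcal/mol for the 3-furyl member and of 8.9 kcal/mol for the difluoromethyl member, a gap of 5.4 kcal/mol with the difluoromethyl member as the lower.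

The 3-furyl member's barrier moves by +4.7 kcal/mol from B3LYP-D3(BJ)/def2-SVP to ωB97M-V/def2-TZVP, the difluoromethyl member's by +4.7 kcal/mol: taken as the difluoromethyl member's barrier less the 3-furyl member's, the gap is -5.4 kcal/mol before the change and after, the same to the tenth.

With 150 pairs of 171 reactions of this class counted, a gap moves by 0.3 kcal/mol in the median where a barrier moves by 5.2 kcal/mol (sizes alone), and by 0.8 kcal/mol or less in eight pairs of ten; of the 104 pairs with a called gap at B3LYP-D3(BJ)/def2-SVP the order is the same at ωB97M-V/def2-TZVP for 97, the other way round for none and too close to call for 7; this pair is among those counted.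

If a further pair of this class is in question, the gap at B3LYP-D3(BJ)/def2-SVP carries over to ωB97M-V/def2-TZVP as it is, within 0.8 kcal/mol in eight cases of ten; a single barrier is another matter: its median move, 5.2 kcal/mol, is at least twice the gap's, 0.3 kcal/mol; how true either level is lies outside these numbers.

For this pair the gap's move is 0.0 kcal/mol: within the 0.8 kcal/mol that covers eight cases of ten; the difluoromethyl member has the lower barrier at B3LYP-D3(BJ)/def2-SVP and at ωB97M-V/def2-TZVP alike: the order holds.

How often such an estimate holds was counted on some computed cases of the class; for further cases it may hold less often.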